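`C[S:7]C1CC1.Fc1c(F)c(F)c([C:2](=[O:9])[O:4][OH:1])c(F)c1F`

Two bonds have to be made, S7-O1 and H1-O9, and two have to be broken, O1-H1 and O1-O4, in the reaction `C[S:7]C1CC1.Fc1c(F)c(F)c([C:2](=[O:9])[O:4][OH:1])c(F)c1F>>C[S@:7](C1CC1)=[O:1].Fc1c(F)c(F)c([C:2]([OH:9])=[O:4])c(F)c1F`. As drawn, from left to right, this step is an oxidation of a sulfide or thiophene at sulfur by a peracid. The sulfide `C[S:7]C1CC1` offers S7, which is bonded to a methyl group and to a three-membered carbon ring and bears no oxygen as drawn. The peracid `[O:9]=[C:2]([O:4][OH:1])c1c(F)c(F)c(F)c(F)c1F` has C2 attached to a six-membered ring with five fluorine atoms on it; C2 carries O9 through a double bond and O4 through a single bond, O4 is joined to O1, and O1 carries H1. Three of the bonds named above meet at O1: S7-O1, O1-H1 and O1-O4. H1 is the atom shared by O1-H1 and H1-O9. On the product side, `C[S@@:7](=[O:1])C1CC1` holds O1 on S7, and `[O:4]=[C:2]([OH:9])c1c(F)c(F)c(F)c(F)c1F` holds the former H1 on O9. C2-O9 drops to a single bond and O4-C2 rises to a double bond.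

These drawings fix the two ends of the step; they are silent on the height of the barrier, on the place of the transition state along the path and on the sequence of the bond changes. Those matters belong to the calculation. What follows is electronic energy at B3LYP-D3(BJ)/def2-SVP in the gas phase wherever nothing else is named, with each barrier counted from the complex of the two partners. Bond orders are Wiberg bond orders in the IAO basis and charges are IAO charges. In this case, the path has a single stage.

Where on the path does the transition state lie? The transition state lies at 22% of the stretch of the path in which the bonds change, and judged by how far the bond changes have come, the transition state is early. At that saddle point the atoms to look at are S7, O1 and O4. At 22% of the stretch of the path in which the bonds change the electronic energy at B3LYP-D3(BJ)/def2-SVP in the gas phase is 8.9 kcal/mol above the complex of the two partners, with S7-O1 at 2.28 Å (bond order 0.36), H1-O9 at 1.82 Å (0.09), O1-H1 at 0.99 Å (0.77), O1-O4 at 1.74 Å (0.59). How high is the barrier? The calculation gives a barrier of 8.9 kcal/mol in electronic energy above the complex of the two partners at B3LYP-D3(BJ)/def2-SVP in the gas phase. Beside it stands a barrier of 15.9 kcal/mol in electronic energy above the complex of the two partners at ωB97M-V/def2-TZVP//B3LYP-D3(BJ)/def2-SVP in the gas phase.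

Do the bonds change together or one after the other? Along the path O1-H1 lags behind S7-O1, and along the path H1-O9 lags behind O1-O4. Two bonds tell the position of H1, and along the path H1-O9 and O1-H1 change together. H1-O9 is half changed at 91% of the stretch of the path in which the bonds change, and O1-H1 is half changed at 92% of that stretch.

The bonds to look at next are S7-O1 and O1-H1. At 76% of the stretch of the path in which the bonds change the electronic energy at B3LYP-D3(BJ)/def2-SVP in the gas phase is 7.8 kcal/mol below the complex of the two partners, with S7-O1 at 1.67 Å (bond order 0.93), H1-O9 at 1.66 Å (0.20), O1-H1 at 1.06 Å (0.64), O1-O4 at 2.28 Å (0.06). The point at 76% of that stretch is not the path's end: its energy stands 38.0 kcal/mol above the minimum at the product end of the path. The step as drawn carries a reaction energy in electronic energy between the minima at the two ends of the path at B3LYP-D3(BJ)/def2-SVP in the gas phase that comes to -45.8 kcal/mol. Oxidised sulfur needs a larger basis than def2-SVP. For steps of this kind the more reliable ωB97M-V/def2-TZVP puts the reaction energy about 10 kcal/mol lower than B3LYP-D3(BJ)/def2-SVP does, which would make it about -56 kcal/mol for this step.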